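`C1COC(C[C:5]#[CH:2])O1.C1CO[BH:1]O1`

C2-B1 has to form, C5-H1 has to form and B1-H1 has to break in the reaction `C1COC(C[C:5]#[CH:2])O1.C1CO[BH:1]O1>>C1COC(C/[CH:5]=[CH:2]/[B:1]2OCCO2)O1`. The step drawn here, read from left to right, is a hydroboration of an alkyne by a free monomeric borane, boron and hydrogen adding to one side over four centres.

Each partner holds a five-membered ring with two oxygen atoms. In the alkyne `[CH:2]#[C:5]CC1OCCO1`, C2 is the terminal carbon and carries its own hydrogen, while C5 is joined to a methylene group that leads to the ring carbon between the two oxygens. In the borane `[BH:1]1OCCO1`, B1 carries H1 and the two ring oxygens. C2-C5 is drawn triple on the left and double on the right. On the right, B1 stands on C2 and the former H1 stands on C5, and the double bond is drawn with B1 and the methylene group on opposite sides. Four atoms take part directly: B1, H1, C2 and C5. Three things stay open: where the transition state lies, how high it stands, and how far the bonds have changed there.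

Now the distances and the energies. The level is B3LYP-D3(BJ)/def2-SVP in the gas phase, the energies are given in electronic energy and a barrier is counted from the complex of the two partners, unless something else is named. By bond order is meant the Wiberg bond order in the IAO basis, by charge the IAO charge. The bonds to look at on the way up are C2-B1 and C5-H1. Where do C2, B1, C5 and H1 stand on the way up? 25% into the stretch of the path in which the bonds change, the electronic energy at B3LYP-D3(BJ)/def2-SVP in the gas phase stands at 34.7 kcal/mol above the complex of the two partners; C2-B1 is 2.00 Å long (bond order 0.30), C5-H1 is 2.10 Å long (0.01), B1-H1 is 1.22 Å long (0.87).

Where does the transition state lie? The transition state lies at 42% of the stretch of the path in which the bonds change.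

How high is that point? The climb to it is a 43.4 kcal/mol barrier above the complex of the two partners, in electronic energy at B3LYP-D3(BJ)/def2-SVP in the gas phase. A second calculation on that geometry gives a 42.1 kcal/mol barrier above the complex of the two partners, in electronic energy at ωB97M-V/def2-TZVP//B3LYP-D3(BJ)/def2-SVP in the gas phase.

How far have C2-B1, C5-H1 and B1-H1 changed there? At the transition state the three forming and breaking bonds stand, on average, at 34% of their change in bond order; under 40% counts as early and over 60% as late, so it is early; the per cent of the stretch measures something else, the place on the way. As for the shape of the path, the path has a single stage.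

H1 is the atom to look at next: it has to leave B1 and join C5. How do B1, H1 and C5 stand beyond the transition state? 51% into the stretch of the path in which the bonds change, the electronic energy at B3LYP-D3(BJ)/def2-SVP in the gas phase stands at 37.6 kcal/mol above the complex of the two partners; C2-B1 is 1.64 Å long (bond order 0.72), C5-H1 is 1.41 Å long (0.42), B1-H1 is 1.35 Å long (0.43).

At 51% of that stretch the path is not yet at its end: the energy there lies 79.2 kcal/mol above the minimum at the product end of the path. The calculation finds a reaction energy that comes to -41.6 kcal/mol between the minima at the two ends of the path, in electronic energy at B3LYP-D3(BJ)/def2-SVP in the gas phase.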